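Straight from the drawing, the groups at the reacting atoms in `C[c:7]1[n:3][n:2](C#N)[c:1](=O)[o:4]1>>C[C:7]#[N+:3][N-:2]C#N.O=[C:1]=[O:4]`: a methyl group on C7, a cyano group on N2, a carbonyl oxygen on C1. As drawn, from left to right, this step is a loss of carbon dioxide from a 1,3,4-oxadiazol-2(3H)-one to a nitrile imine. The reactant, `C[c:7]1[n:3][n:2](C#N)[c:1](=O)[o:4]1`, is a neutral five-membered ring of C7, N3, N2, C1 and O4, with C7 doubly bonded to N3 as one Kekulé drawing has it. Two ring bonds break: C7-O4 and N2-C1. C1, O4 and the carbonyl oxygen make up carbon dioxide, `O=[C:1]=[O:4]`. C1-O4, single in the ring as drawn, is a double bond in that product. The other product, `C[C:7]#[N+:3][N-:2]C#N`, is an open chain. C7-N3 is drawn there as a triple bond, N3 has a formal positive charge, and N2 has a formal negative charge. The level is B3LYP-D3(BJ)/def2-SVP throughout, and the kind of energy is electronic; every barrier is taken from the reactant at its lowest located minimum; every structure stays as optimised in the gas phase; a solvent model changes the energy alone. This step's barrier is 47.1 kcal/mol in the gas phase and 45.1 kcal/mol in a conductor-like polarizable continuum model of toluene; that makes a shift of -2.0 kcal/mol. In the class as counted, 111 steps, eight of ten shifts lie from -2.8 kcal/mol to -1.4 kcal/mol, around a median of -2.1 kcal/mol; this step is one of the counted; it lies within that span. When a further step of the class is taken up, the barrier in the gas phase less 2.1 kcal/mol serves as the estimate of the one in the conductor-like model of toluene; the margin that goes with the estimate is 0.7 kcal/mol, the farthest that the span runs from its median; the margin takes up the spread of the shift: how near a continuum model comes to a real solvent is another matter. With this step's own numbers the rule reads 47.1 kcal/mol less 2.1 kcal/mol, or 45.0 kcal/mol; the barrier computed in the conductor-like model of toluene is 45.1 kcal/mol, a distance of 0.1 kcal/mol, inside the margin; without the 2.1 kcal/mol of the rule the gap is 2.0 kcal/mol.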